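Start with what sits on the reacting atoms. In `CC[C:9]#[N+:5][N-:6]C` the carbon C9 carries an ethyl group and is drawn with a triple bond to N5, which bears the formal positive charge. N5 is joined to N6, which bears the formal negative charge and a methyl group. The partner `Cl[C:1]#[CH:7]` is a small alkyne: C1 carries the chlorine and C7 carries a hydrogen. The product `CC[c:9]1[n:5][n:6](C)[cH:7][c:1]1Cl` is a five-membered ring of three carbons and two nitrogens, with the ethyl group and the chlorine on neighbouring ring carbons and the methyl group still on nitrogen.

Reading the labels across the arrow, two bonds form. C9-C1 is a new bond that joins the ethyl-bearing carbon to the chlorine-bearing carbon. N6-C7 is a new bond that joins the methylated nitrogen to the alkyne carbon with the hydrogen. The chain C9, N5, N6 supplies three ring atoms and the alkyne supplies the other two, so the ring closes once both links are made.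

That leaves the open questions. Where on the path does the transition state lie? How high is it? How do the two new links stand against each other at the top? Is there a stop on the way, or does the ring close in a single sweep?

A few conventions are needed for the walk along the path: the level is B3LYP-D3(BJ)/def2-SVP in the gas phase and the energies are given in electronic energy, unless something else is named; a barrier is counted from the complex of the two partners. Likewise, bond orders are Wiberg bond orders in the IAO basis and charges are IAO charges.

On the location of the top, the transition state comes at 18% of the stretch of the path in which the bonds change. By the same yardstick, judged by how far the bond changes have come, the transition state is early. The climb itself comes out as a barrier in electronic energy above the complex of the two partners at B3LYP-D3(BJ)/def2-SVP in the gas phase that comes to 10.4 kcal/mol. A second treatment on the same geometries returns a barrier in electronic energy above the complex of the two partners at ωB97M-V/def2-TZVP//B3LYP-D3(BJ)/def2-SVP in the gas phase that comes to 12.0 kcal/mol.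

Now the two links at the saddle point. In the computed bond changes, at the transition state, C9-C1 and N6-C7 are about equally far along.

The next thing to look at is a spot just past the top, with an eye on the two gaps between the partners: at 26% of the stretch of the path in which the bonds change the electronic energy at B3LYP-D3(BJ)/def2-SVP in the gas phase is 9.4 kcal/mol above the complex of the two partners, with C9-C1 at 2.25 Å (bond order 0.30), N6-C7 at 2.38 Å (0.26).

What about a resting place between here and the ring? As for the shape of the profile, the path runs in one stage.

The remaining place to inspect is the product end, where the two distances and the energy of the closed ring can be read: at 98% of the stretch of the path in which the bonds change the electronic energy at B3LYP-D3(BJ)/def2-SVP in the gas phase is 92.5 kcal/mol below the complex of the two partners, with C9-C1 at 1.46 Å (bond order 1.22), N6-C7 at 1.46 Å (1.18).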